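`CC(C)(C)[S@:3](=[O:1])[S:8][CH2:2]c1ccoc1>>CC(C)(C)[S:3][OH:1].c1cc([CH:2]=[S:8])co1`

`CC(C)(C)[S@:3](=[O:1])[S:8][CH2:2]c1cc(F)cc(F)c1>>CC(C)(C)[S:3][OH:1].Fc1cc(F)cc([CH:2]=[S:8])c1`

The pair shown is made of two reactions of a single class: each time, from left to right as drawn, a syn elimination of a thiosulfinate over five centres, giving a thiocarbonyl compound and a sulfenic acid.

From the 3-furyl member to the 3,5-difluorophenyl member a single thing changes: the group on C2, a five-membered furan ring with one oxygen atom in the 3-furyl member and a six-membered carbon ring with two fluorine atoms in the 3,5-difluorophenyl member. On the left-hand side of each reaction stands one molecule, the thiosulfinate: a tert-butyl group on S3, O1 doubly bonded to S3, S3 bonded to S8, S8 bonded to C2, and C2 bearing H2, a second hydrogen and the group. On the right-hand side stand two molecules: the sulfenic acid, with S3 bonded to O1 and O1 to the former H2, and the thiocarbonyl compound, with C2 doubly bonded to S8. The H2-O1 bond is new on the right-hand side. The H2-C2 and S8-S3 bonds are gone. C2-S8 rises to a double bond, and S3-O1 drops to a single bond. The group is attached directly to C2, an atom whose bonds change, in the thiosulfinate on the left and in the thiocarbonyl compound on the right; the sulfenic acid holds no part of it. In the 3-furyl member the ring oxygen lies two bonds from the ring carbon bonded to C2; in the 3,5-difluorophenyl member each fluorine lies three bonds from that carbon.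

Reaction energies are ranked with their signs, the more negative being the lower, and not ranked at 1.0 kcal/mol or less apart; only the level changes; the reaction energies stay electronic and in the gas phase; both reaction energies are defined alike: the difference between the separate, relaxed molecules of the two sides, with the left-hand side subtracted; the same structures, those optimised at B3LYP-D3(BJ)/def2-SVP, are used at both levels. At B3LYP-D3(BJ)/def2-SVP the 3-furyl member shows a reaction energy of 12.7 kcal/mol, the 3,5-difluorophenyl member one of 15.4 kcal/mol; the difference comes to 2.7 kcal/mol, and the lower value belongs to the 3-furyl member. For the reaction energy at ωB97M-V/def2-TZVP the calculation returns 17.8 kcal/mol for the 3-furyl member and 19.6 kcal/mol for the 3,5-difluorophenyl member, so that the 3-furyl member lies 1.8 kcal/mol lower. The difference, the 3,5-difluorophenyl member's reaction energy less the 3-furyl member's, is itself a reaction energy: that of a formal exchange, the 3,5-difluorophenyl member's reaction run forwards and the 3-furyl member's run backwards. Putting ωB97M-V/def2-TZVP in place of B3LYP-D3(BJ)/def2-SVP shifts the 3-furyl member's reaction energy by +5.1 kcal/mol and the 3,5-difluorophenyl member's by +4.2 kcal/mol; the difference reads +2.7 kcal/mol at B3LYP-D3(BJ)/def2-SVP and +1.8 kcal/mol at ωB97M-V/def2-TZVP and so changes by 0.9 kcal/mol. For 82 counted pairs from 64 reactions of the class, the median sizes are 4.4 kcal/mol for the shift of a reaction energy and 1.2 kcal/mol for the change of a difference; in eight pairs out of ten the change stays at 1.9 kcal/mol or less; ranking is possible at B3LYP-D3(BJ)/def2-SVP for 65 pairs: at ωB97M-V/def2-TZVP the ranking comes out the same in 53, opposite in none, too close to call in 12; this pair is one of the pairs counted for the class. Given a further pair from this class, no correction is applied: the difference at B3LYP-D3(BJ)/def2-SVP is taken over at ωB97M-V/def2-TZVP, and eight times out of ten that misses by 1.9 kcal/mol or less; the lower member stays the lower in 53 of 65 pairs that can be ranked; single reaction energies are shifted at least twice as much, 4.4 kcal/mol against 1.2 kcal/mol in the median; the counts compare one setting with the other and give no verdict on either level. This pair's own difference changes by 0.9 kcal/mol between the two settings, within the rule's 1.9 kcal/mol; the ranking is the same both times: the 3-furyl member lies lower at B3LYP-D3(BJ)/def2-SVP and at ωB97M-V/def2-TZVP.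

How often such an estimate holds was counted on some computed cases of the class; for further cases it may hold less often.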